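In `C[C:7]#[CH:6].Clc1cccc([S:9][OH:4])c1>>C/[CH:7]=[CH:6]/[S@:9](c1cccc(Cl)c1)=[O:4]` the reacting atoms can be read straight from the drawing. C7 carries a methyl group and C6 carries one hydrogen; these two carbons are the ends of a triple bond. S9 carries a benzene ring with a chlorine on it, and it also carries O4, which in turn carries H4. On the product side the former H4 stands on C7, S9 stands on C6, and O4 is bonded to S9 alone. Two bonds form, C7-H4 and C6-S9, and one breaks, O4-H4. As drawn, from left to right, this step is a syn addition of a sulfenic acid to an alkyne over five centres, giving the vinyl sulfoxide.

That much the structures settle. What they leave open is the cost. How high is the saddle point between these two ends? From which zero is that height taken? And how firmly is the figure tied to one method of calculation? Each of these questions needs its own number, and each number needs its terms stated in advance.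

The terms come now: here the level is ωB97M-V/def2-TZVP//B3LYP-D3(BJ)/def2-SVP in the gas phase, energies are told in electronic energy and a barrier is measured from the separated molecules, save where something else is named. The calculation gives a barrier that comes to 17.1 kcal/mol in electronic energy above the separated molecules at ωB97M-V/def2-TZVP//B3LYP-D3(BJ)/def2-SVP in the gas phase.

Is that the one figure for this saddle point? The two molecules can also start from the complex that they form. Taken from there, the saddle point carries a barrier that comes to 24.5 kcal/mol in electronic energy above the complex of the two partners at ωB97M-V/def2-TZVP//B3LYP-D3(BJ)/def2-SVP in the gas phase. How far apart do the two zeros lie when the method is held fixed? Counted from the complex of the two partners the barrier in electronic energy at B3LYP-D3(BJ)/def2-SVP in the gas phase is 10.3 kcal/mol higher than counted from the separated molecules. One caution: in a basis of this size each partner borrows the other's basis functions once the two are close, which lowers the complex and the transition state by a few kcal/mol against the separated molecules (basis-set superposition).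

Now the method. The geometries can stay as they are while the energy is taken by other methods. What does each one give? The barrier in electronic energy above the separated molecules in the gas phase, always with the saddle point and the minima on both sides as optimised at B3LYP-D3(BJ)/def2-SVP, comes to 11.6 kcal/mol at B3LYP-D3(BJ)/def2-SVP, 11.0 kcal/mol at B3LYP-D3(BJ)/6-31G(d), 20.2 kcal/mol at M06-2X/6-311+G(d,p), 18.2 kcal/mol at M06-2X/def2-TZVP and 17.1 kcal/mol at ωB97M-V/def2-TZVP. And what does each change do when set against the level at which the geometries were optimised? Taking the pairs in turn, going from B3LYP-D3(BJ)/def2-SVP to B3LYP-D3(BJ)/6-31G(d)//B3LYP-D3(BJ)/def2-SVP, in electronic energy in the gas phase, moves the barrier, counted from the separated molecules, by 0.6 kcal/mol: the two values count as about the same. Next, going from B3LYP-D3(BJ)/def2-SVP to M06-2X/6-311+G(d,p)//B3LYP-D3(BJ)/def2-SVP, in electronic energy in the gas phase, raises the barrier, counted from the separated molecules, by 8.6 kcal/mol. Then, going from B3LYP-D3(BJ)/def2-SVP to M06-2X/def2-TZVP//B3LYP-D3(BJ)/def2-SVP, in electronic energy in the gas phase, raises the barrier, counted from the separated molecules, by 6.6 kcal/mol.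

Where does the step lead, once the saddle point is passed? The step has a reaction energy of -20.3 kcal/mol in electronic energy between the minima at the two ends of the path at ωB97M-V/def2-TZVP//B3LYP-D3(BJ)/def2-SVP in the gas phase. The calculation also finds a reaction energy of -12.6 kcal/mol in electronic energy between the minima at the two ends of the path at B3LYP-D3(BJ)/def2-SVP in the gas phase.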